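Bonds to make and break in `COCS[C:6]([O:3][CH2:7][CH:2]=[CH2:1])=[S:4]>>COCS[C:6](=[O:3])[S:4][CH2:1][CH:2]=[CH2:7]`: S4-C1 forms, O3-C7 breaks. The step drawn here, read from left to right, is a [3,3] rearrangement of an O-allylic thiono compound to the S-allylic thiolo compound, drawn as one step. The reactant is built around C6, a carbon with three neighbours: S4 by a double bond, O3 by a single bond, and a further sulfur, unlabelled, that carries a methoxymethyl group. O3 carries the allyl chain: the methylene carbon C7, then C2, then the terminal carbon C1, with a double bond between C2 and C1. In the product, C6 is a carbonyl carbon with O3 as its oxygen, and S4 carries the allyl chain through C1, with C7 as the terminal carbon. C6-O3 rises to a double bond and S4-C6 drops to a single bond. C7-C2 rises to a double bond and C2-C1 drops to a single bond. At the saddle point the reacting atoms form a ring of six atoms, a chair. Barriers are told in electronic energy, at B3LYP-D3(BJ)/def2-SVP; nothing was optimised in a solvent model: the gas-phase geometries are kept, and the energy in such a model is computed on them as they are; the zero of every barrier is the reactant at its lowest located minimum. This step's barrier stands at 25.0 kcal/mol in the gas phase and at 24.3 kcal/mol in a conductor-like polarizable continuum model of toluene, a shift of -0.7 kcal/mol with the change of medium. In the class as counted, 367 steps, the shift of the barrier has -0.9 kcal/mol as its median and -1.3 kcal/mol to -0.3 kcal/mol as the span of eight in ten; this step is one of the counted; it lies within that span. When a further step of the class is taken up, to get the barrier in the conductor-like model of toluene, take 0.9 kcal/mol off the one in the gas phase; the margin that goes with the estimate is 0.6 kcal/mol, the span's greatest distance from the median; what the margin covers is the shift's spread among the counted steps, not a model's error; with 0.6 kcal/mol of margin on 0.9 kcal/mol, eight cases of ten share the sign of the shift, while its size runs from -1.3 kcal/mol to -0.3 kcal/mol. Carried out on this step, the rule gives 25.0 kcal/mol less 0.9 kcal/mol, that is 24.1 kcal/mol, and the calculation in the conductor-like model of toluene has 24.3 kcal/mol; the two lie 0.2 kcal/mol apart, inside the margin; the barrier in the gas phase, left as it is, lies 0.7 kcal/mol from the value computed in the conductor-like model of toluene.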